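`C/[CH:2]=[CH:5]\[CH:1]=[C:3](/C)O`

The bonds that have to be made and changed among C1, C2, C3 and C5 are read from `C/[CH:2]=[CH:5]\[CH:1]=[C:3](/C)O>>C[C@H:2]1[C@@H:5]2[C@H:1]1[C@@:3]2(C)O`. This step is classed by the bonds that change in it: two carbon-carbon bonds form and two carbon-carbon double bonds become single bonds; the other members are steps that start from one molecule, taken from a public data set and computed anew, that share this pattern. In the steps of one class the same bonds change and the same ones share an atom; the members have at most 9 non-hydrogen atoms.

The reactant is an open-chain dienol: a chain of four carbons, C2, C5, C1 and C3, with the double bonds C5-C2 and C3-C1 at its two ends and a single link between C5 and C1. C2 carries a methyl group and a hydrogen, C5 and C1 one hydrogen each, and C3 a methyl group and a hydroxyl group. Across C5-C2, the methyl group on C2 and the atom C1 are drawn cis; across C3-C1, the methyl group on C3 and the atom C5 are drawn cis, with the hydroxyl group trans to C5. C3-C5 forms and C1-C2 forms, each running from an end of the chain to the inner carbon of the other double bond. C3-C1 drops to a single bond, and C5-C2 drops to a single bond. At the saddle point the reacting atoms form a ring of four atoms. The product is a bicyclobutane: two three-membered rings, one of C1, C2 and C5 and one of C1, C3 and C5, have C1 and C5 in common, and C3 now bears its hydroxyl and methyl groups on a saturated ring carbon.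

Counted from the minimum at the reactant end of the path: electronic energies, gas phase, geometries from B3LYP-D3(BJ)/def2-SVP throughout. This step's barrier reads 80.8 kcal/mol at B3LYP/def2-SVP and 81.1 kcal/mol at B3LYP-D3(BJ)/def2-SVP, a move by +0.3 kcal/mol. Among the 53 steps of its class computed alike the median move is -0.3 kcal/mol; between -1.6 kcal/mol and +0.1 kcal/mol lie eight of ten: this step lies over the upper end of that span. A small median move, -0.3 kcal/mol: the allowance is what to mind; for a next step computed alike expect the barrier at B3LYP-D3(BJ)/def2-SVP within 1.3 kcal/mol of its barrier at B3LYP/def2-SVP plus the class's median: in the class itself that held for eight of ten or more of the steps. 0.3 kcal/mol is this step's miss with nothing added, 0.6 kcal/mol its miss with the median added (80.8 kcal/mol gives 80.5 kcal/mol, against 81.1 kcal/mol at B3LYP-D3(BJ)/def2-SVP); the second is within the allowance; for this one step adding the median widens the miss; that allowance is the span's longer side from the median: a step can lie beyond the end nearer the median and within the allowance. This step is itself among the 53 steps counted.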